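`[Pd+:1]([c:2]1c(c(F)ccc1)[C@H](C)Sc1ccc(nn1)-c1ncccc1)(<-[P:3](C(C)C)(C(C)C)C(C)C)<-[OH:5][B-:6]1(OCCO1)[c:4]1ccc(cc1)F`

Begin with what stays the same on both sides of the step: Pd1 keeps C2, P3 and O5, the thioether arm on the aryl ring at C2 keeps its stereocentre, and the glycol ring on B6 comes through whole. Here is the step: `[Pd+:1]([c:2]1c(c(F)ccc1)[C@H](C)Sc1ccc(nn1)-c1ncccc1)(<-[P:3](C(C)C)(C(C)C)C(C)C)<-[OH:5][B-:6]1(OCCO1)[c:4]1ccc(cc1)F>>[Pd:1](<-[P:3](C(C)C)(C(C)C)C(C)C)([c:4]1ccc(cc1)F)(<-[OH:5][B:6]1OCCO1)[c:2]1cccc(c1[C@H](C)Sc1ccc(-c2ccccn2)nn1)F`. What happens here? What happens here is the transmetalation of an aryl boronate to palladium. What sits on palladium? The phosphine is triisopropylphosphine, bound through P3, and beside it you read C2 of the aryl ring and O5 of the hydroxyl group. B6 carries O5, C4 and the glycol ring. And what links C4 to the metal? The drawing leaves it out, but C4 bridges B6 and Pd1 from the start. Pd1-C4 forms and C4-B6 breaks. The origin of both geometries and energies is a neural network potential, OrbMol v2.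

The forecaster, who saw only the drawing, read a cationic palladium facing an anionic boronate whose ipso carbon already leaned on the metal, leaving little reorganisation to do. An electron-rich carbon and an electrophilic metal argued for an easy transfer, yet C4 had to finish opposite a strongly donating phosphine and the tight ring carried a cost, hence a modest barrier. The saddle point was pictured as early to central, with the bond to palladium near its final length and the bond to boron clearly stretched. Loss of charge separation and a strong bond from metal to aryl pointed downhill, while the weakly held boron fragment and the crowded metal held the step to moderately exothermic.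

Now take the forming and breaking bonds. In the starting form Pd1-C4 is 2.34 Å, at the top of the barrier 2.15 Å, in the final form 2.03 Å. The forecast of 2.22 Å for the forming bond at the transition state proved 0.07 Å too long. C4-B6 is 1.64 Å in the starting form and 1.97 Å at the top of the barrier. The guess of 1.95 Å for the breaking bond at the saddle point lay 0.02 Å too short. What of boron itself? The sum of the three oxygen-boron-oxygen angles at B6 goes from 325° in the starting form to 341° at the top of the barrier and to 360° in the final form. B6-O5 is 1.56 Å in the starting form, 1.46 Å at the top of the barrier and 1.38 Å in the final form. And the atoms round the metal? At the top of the barrier the four atoms on Pd1 pair off, C4 across from P3 and O5 across from C2. Pd1-P3 goes from 2.27 Å in the starting form to 2.34 Å at the top of the barrier and to 2.43 Å in the final form. Pd1-O5 is 2.14 Å in the starting form and 2.19 Å at the top of the barrier. Where do these figures stand? The potential imitates ωB97M-V with def2-TZVPD. Turn now to the energies. Counting starts at the first minimum, with gas-phase electronic energy. You climb to a saddle point 8.6 kcal/mol above the start. The path started from a single starting conformer. On the barrier the forecaster gave 10.0 kcal/mol, which is 1.4 kcal/mol too high. The second minimum sits 6.7 kcal/mol below the first, which gives 15.3 kcal/mol for the reverse step. The guess of -8.0 kcal/mol for the end minus the start lay 1.3 kcal/mol too low. No further arrangement of the groups round palladium was computed.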